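`CC(C)[C:9](C)(C)[C:4](=O)[N:6]=[N+:3]=[N-:5]`

Two methyl groups and an isopropyl group sit on C9, the carbon next to the carbonyl carbon C4, and C4 also carries an azide chain that runs from N6 through N3 to N5, as drawn in `CC(C)[C:9](C)(C)[C:4](=O)[N:6]=[N+:3]=[N-:5]>>CC(C)[C:9](C)(C)[N:6]=[C:4]=O.[N:3]#[N:5]`. As drawn, from left to right, this step is a Curtius rearrangement.

What are the molecules on each side? The left side holds one molecule, the acyl azide `CC(C)[C:9](C)(C)[C:4](=O)[N:6]=[N+:3]=[N-:5]`, with a positive formal charge on N3 and a negative one on N5. The right side holds two: the isocyanate `CC(C)C(C)(C)N=C=O` and dinitrogen `N#N`, neither with a formal charge.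

Which bonds are gone, and which are new? C9-C4 breaks, and N6-N3 breaks. C9-N6 forms, as C9 passes from C4 to N6. C4-N6 rises to a double bond. N3-N5 rises to a triple bond.

What surrounds the reacting atoms on the product side? N6 stands between C9 and C4, and C4 has only N6 and the oxygen as neighbours. N3 and N5 are bonded only to each other, in a separate molecule.

Reaction energies are differences between the separate, relaxed molecules of the two sides; the geometries come from B3LYP-D3(BJ)/def2-SVP and stay the same at both levels; the comparison is of electronic energies in the gas phase.

This step's reaction energy reads -46.0 kcal/mol at B3LYP-D3(BJ)/def2-SVP and -51.2 kcal/mol at B3LYP-D3(BJ)/def2-TZVP: the reaction energy shifts by -5.2 kcal/mol.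

For this class (224 counted steps), the median shift is -4.8 kcal/mol and eight of ten fall between -5.4 kcal/mol and -4.5 kcal/mol; among those counted, this step lies inside that span.

On a further step of the class, the estimate of the reaction energy at B3LYP-D3(BJ)/def2-TZVP is the value at B3LYP-D3(BJ)/def2-SVP less 4.8 kcal/mol; 0.6 kcal/mol is the margin, as far as that span reaches from the median; what the margin covers is the shift's spread among the counted steps, not the error of either level.

Worked on this step, -46.0 kcal/mol less 4.8 kcal/mol makes -50.8 kcal/mol; the value computed at B3LYP-D3(BJ)/def2-TZVP is -51.2 kcal/mol, 0.4 kcal/mol away, inside the margin.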